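Question: what does the step `Clc1ccccc1/[CH:2]=[CH:4]/[CH2:7][O:3][CH:5]=[CH2:6]>>Clc1ccccc1[C@H:2]([CH2:6][CH:5]=[O:3])[CH:4]=[CH2:7]` do to its bonds, and how high is its barrier once level and medium are named?

In the reactant `Clc1ccccc1/[CH:2]=[CH:4]/[CH2:7][O:3][CH:5]=[CH2:6]` the ring that carries chlorine in the ortho position is attached to C2. C2 is doubly bonded to C4, and C4 bears the methylene carbon C7. C7 is bound to the oxygen O3, which sits on the vinyl group made of C5 and C6. In the product `Clc1ccccc1[C@H:2]([CH2:6][CH:5]=[O:3])[CH:4]=[CH2:7]` the aryl group stands on a saturated C2, which is now a stereocentre. On the way C6-C2 forms and O3-C7 breaks. C5-O3 rises to a double bond, and C7-C4 rises to a double bond. C6-C5 drops to a single bond, and C4-C2 drops to a single bond. At the transition state the reacting atoms form a ring of six atoms in a chair shape.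

The forecaster reasoned that the partly made bond at C2 would leave a delocalised centre there. It reasoned that an aryl group would stabilise such a centre, so the barrier should lie slightly under that of an unsubstituted allyl vinyl ether. The chlorine was thought to be remote from the reacting atoms, and its influence on both energies should be small. For the reaction energy the forecaster argued that trading a carbon-oxygen single bond and a carbon-carbon double bond for a carbonyl group and a carbon-carbon single bond should be strongly favourable. It expected the lost conjugation between the aryl ring and the double bond at C2 to take back some of that gain.

The convention comes next: unless something else is named, an energy here is an electronic energy at ωB97M-V/def2-TZVP on geometries from B3LYP-D3(BJ)/def2-SVP in the gas phase, and a barrier is counted from the reactant at its lowest located minimum. The calculation finds a barrier in electronic energy above the reactant at its lowest located minimum at ωB97M-V/def2-TZVP//B3LYP-D3(BJ)/def2-SVP in the gas phase that comes to 32.8 kcal/mol. On the height of the saddle point: the blind forecast of 25.0 kcal/mol for the barrier in electronic energy above the reactant at its lowest located minimum at ωB97M-V/def2-TZVP//B3LYP-D3(BJ)/def2-SVP in the gas phase came out 7.8 kcal/mol too low. For the two sides of the step the result is a -15.0 kcal/mol reaction energy in electronic energy between the separate, relaxed molecules of the two sides at ωB97M-V/def2-TZVP//B3LYP-D3(BJ)/def2-SVP in the gas phase. The blind forecast of -15.0 kcal/mol for the reaction energy in electronic energy between the separate, relaxed molecules of the two sides at ωB97M-V/def2-TZVP//B3LYP-D3(BJ)/def2-SVP in the gas phase came out exactly right, which counts as a hit.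

The same saddle point carries other numbers at other levels: with the saddle point and the minima on both sides kept as optimised at B3LYP-D3(BJ)/def2-SVP, the barrier in electronic energy above the reactant at its lowest located minimum in the gas phase comes to 27.0 kcal/mol at B3LYP-D3(BJ)/def2-SVP, 30.2 kcal/mol at B3LYP/6-31G(d), 34.2 kcal/mol at M06-2X/def2-TZVP, 31.9 kcal/mol at ωB97X-D/6-311+G(d,p) and 32.8 kcal/mol at ωB97M-V/def2-TZVP. Against the level of the geometry itself, in electronic energy in the gas phase, the change from B3LYP-D3(BJ)/def2-SVP to B3LYP/6-31G(d)//B3LYP-D3(BJ)/def2-SVP raises the barrier, counted from the reactant at its lowest located minimum, by 3.2 kcal/mol. Likewise, in electronic energy in the gas phase, the change from B3LYP-D3(BJ)/def2-SVP to ωB97X-D/6-311+G(d,p)//B3LYP-D3(BJ)/def2-SVP raises the barrier, counted from the reactant at its lowest located minimum, by 4.9 kcal/mol. For the remaining functional, in electronic energy in the gas phase, the change from B3LYP-D3(BJ)/def2-SVP to M06-2X/def2-TZVP//B3LYP-D3(BJ)/def2-SVP raises the barrier, counted from the reactant at its lowest located minimum, by 7.3 kcal/mol.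

The medium comes at the end. Going from the gas phase to a conductor-like polarizable continuum model of toluene at B3LYP-D3(BJ)/def2-SVP, in electronic energy, moves the barrier, counted from the reactant at its lowest located minimum, by 0.6 kcal/mol, which counts as about the same. Going from the gas phase to the SMD (solvation model based on density) continuum model of toluene at B3LYP-D3(BJ)/def2-SVP, in electronic energy, moves the barrier, counted from the reactant at its lowest located minimum, by 0.3 kcal/mol, which counts as about the same. With acetonitrile as the medium, going from the gas phase to a conductor-like polarizable continuum model of acetonitrile at B3LYP-D3(BJ)/def2-SVP, in electronic energy, lowers the barrier, counted from the reactant at its lowest located minimum, by 1.1 kcal/mol. Going from the gas phase to the SMD (solvation model based on density) continuum model of acetonitrile at B3LYP-D3(BJ)/def2-SVP, in electronic energy, moves the barrier, counted from the reactant at its lowest located minimum, by 0.4 kcal/mol, which counts as about the same.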